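`Clc1ccc([C:1]#[N+:7][S-:9])cc1.C[C:4]#[C:8]C(F)F`

The one position that changes in this series is the group on C1, and four groups are tried there: 4-chlorophenyl, dimethoxymethyl, propyl and (methoxycarbonyl)methyl. C1 is the carbon of a short chain in which C1, N7 and S9 stand in a row, with a triple bond from C1 to N7, a formal plus charge on N7 and a formal minus charge on S9. The four starting molecules, drawn with those labels, are `Clc1ccc([C:1]#[N+:7][S-:9])cc1`, `COC(OC)[C:1]#[N+:7][S-:9]`, `CCC[C:1]#[N+:7][S-:9]` and `COC(=O)C[C:1]#[N+:7][S-:9]`. The partner is the same in all four: it is `C[C:4]#[C:8]C(F)F`, with a carbon-carbon triple bond between C4 and C8, a methyl group on C4 and a difluoromethyl group on C8.

For the 4-chlorophenyl member the whole change as drawn is `Clc1ccc([C:1]#[N+:7][S-:9])cc1.C[C:4]#[C:8]C(F)F>>C[c:4]1[s:9][n:7][c:1](-c2ccc(Cl)cc2)[c:8]1C(F)F`. All four members pair the atoms in the same way. Two bonds form: C1-C8 and S9-C4. Every product carries a five-membered ring of three carbons, one nitrogen and one sulfur. In that ring S9 is bonded to N7 and C4, and C8 stands between C1 and C4. The methyl group stays on C4, the difluoromethyl group stays on C8, and the group under study stays on C1.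

Now look at where the change sits. The group hangs directly on C1, one of the atoms that takes a new bond, and it stands at the opposite end of the chain from S9, the other atom of that molecule that takes one. By the atom attached to C1, the members fall into two groups. In the 4-chlorophenyl member, C1 is attached to a carbon of a benzene ring, and the chlorine stands across the ring from that point. In the other three, C1 is attached to a saturated carbon. Those three divide again. In the dimethoxymethyl member the attached carbon bears two oxygens and one hydrogen. In the propyl and (methoxycarbonyl)methyl members it is a methylene: in propyl it continues as a plain carbon chain, and in (methoxycarbonyl)methyl it leads straight to the ester group.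

A chemist planning such a ring wants to know how high the climb is for each group, and what else moves from member to member with it. Does a benzene ring on C1 set its member apart from a saturated carbon there? Do propyl and (methoxycarbonyl)methyl, both with a methylene on C1, stand close to each other?

For the numbers that come next, here the level is ωB97M-V/def2-TZVP//B3LYP-D3(BJ)/def2-SVP in the gas phase, energies are told in electronic energy and a barrier is measured from the complex of the two partners, save where something else is named. The calculation finds that the barrier in electronic energy above the complex of the two partners at ωB97M-V/def2-TZVP//B3LYP-D3(BJ)/def2-SVP in the gas phase for the 4-chlorophenyl member, 17.3 kcal/mol, is higher than that for the dimethoxymethyl member, 14.6 kcal/mol. For the two members with a methylene on C1, the computed result is that the barrier in electronic energy above the complex of the two partners at ωB97M-V/def2-TZVP//B3LYP-D3(BJ)/def2-SVP in the gas phase for the propyl member, 16.0 kcal/mol, and that for the (methoxycarbonyl)methyl member, 16.6 kcal/mol, are about the same. The four members span, as computed, a range of 2.7 kcal/mol between the lowest and the highest value of the barrier in electronic energy above the complex of the two partners at ωB97M-V/def2-TZVP//B3LYP-D3(BJ)/def2-SVP in the gas phase in the series.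

What else changes from member to member? Take one quantity at a time. Now the reaction energies. As computed, in rising order of the reaction energy in electronic energy between the minima at the two ends of the path at ωB97M-V/def2-TZVP//B3LYP-D3(BJ)/def2-SVP in the gas phase: the dimethoxymethyl member, -83.5 kcal/mol, and the (methoxycarbonyl)methyl member, -82.6 kcal/mol, about the same; the 4-chlorophenyl member, -80.9 kcal/mol; the propyl member, -78.1 kcal/mol. Does the reaction energy go along with the barrier here?

Among the four members, in two of the three pairs that differ in both, the lower barrier in electronic energy above the complex of the two partners at ωB97M-V/def2-TZVP//B3LYP-D3(BJ)/def2-SVP in the gas phase goes with the lower reaction energy between the minima at the two ends of the path, in the other one with the higher: the two do not go one way together; in one further pair the barrier differs though the reaction energy does not.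

Now to the transition states themselves. To read them, by bond order is meant the Wiberg bond order in the IAO basis, by charge the IAO charge, at B3LYP-D3(BJ)/def2-SVP. In the calculation, the transition state is early in all four members. Which of the two new bonds has come further in each member? The optimised structures have C1-C8 at 2.35 Å and S9-C4 at 2.69 Å at the transition state of the 4-chlorophenyl member, and C1-C8 at 2.34 Å and S9-C4 at 2.79 Å at the transition state of the dimethoxymethyl member. Set against each other, at the transition state of the 4-chlorophenyl member, S9-C4 and C1-C8 are about equally far along, and C1-C8 and S9-C4 are about equally far along at the transition state of the dimethoxymethyl member. Turning to the pair with a methylene on C1, the structures have C1-C8 at 2.35 Å and S9-C4 at 2.71 Å at the transition state of the propyl member, and C1-C8 at 2.38 Å and S9-C4 at 2.73 Å at the transition state of the (methoxycarbonyl)methyl member. For this pair, S9-C4 and C1-C8 are about equally far along at the transition state of the propyl member, and at the transition state of the (methoxycarbonyl)methyl member, S9-C4 and C1-C8 are about equally far along.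

One atom remains to look at: C1, the carbon that bears the group under study. How much charge does it carry in each member once the partners have met at the transition state? The computed structures carry 0.11 e on C1 at the transition state of the 4-chlorophenyl member and 0.09 e on C1 at the transition state of the dimethoxymethyl member. The two members with a methylene there have 0.14 e on C1 at the transition state of the propyl member and 0.13 e on C1 at the transition state of the (methoxycarbonyl)methyl member. Does the charge on C1 at the transition state go along with the barrier here?

Among the four members, in two of the three pairs that differ in both, the lower barrier in electronic energy above the complex of the two partners at ωB97M-V/def2-TZVP//B3LYP-D3(BJ)/def2-SVP in the gas phase goes with the less positive charge on C1 at the transition state, in the other one with the more positive: the two do not go one way together; in one further pair the barrier differs though that charge does not.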